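What happens, bond by bond, in the step `O=[C:4]=[C:3](Cl)Cl.CC[C:1]#[C:9]COC(C)=O>>CC[C:1]1=[C:9](COC(C)=O)[C:3](Cl)(Cl)[C:4]1=O`, and how high is its barrier?

C3 carries two chlorine atoms and is double-bonded to C4, and C4 carries the carbonyl oxygen. On the other molecule, C1 and C9 are joined by a triple bond; C1 carries an ethyl group, and C9 carries a methylene group that bears the acetate ester. Partner A is `O=[C:4]=[C:3](Cl)Cl`, which bears C3 and C4, and partner B is `CC[C:1]#[C:9]COC(C)=O`, which bears C1 and C9. As drawn, from left to right, this step is a [2+2] cycloaddition of a ketene with an alkyne to a cyclobutenone.

Two bonds form, C3-C9 and C4-C1. C3-C4 drops to a single bond, and the triple bond C1-C9 becomes a double bond. The product `CC[C:1]1=[C:9](COC(C)=O)[C:3](Cl)(Cl)[C:4]1=O` holds a four-membered ring. C3 and C4 differ in their substituents, and so do C1 and C9. What, then, does the transition state look like, and do the two new bonds keep pace?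

The saddle point has a single imaginary frequency of 151i cm-1. Its forming bonds stand at 2.77 Å for C3-C9 and 1.74 Å for C4-C1 at the transition state. The closed ring has C3-C9 measuring 1.52 Å at the product end of the path and C4-C1 measuring 1.49 Å.

To compare the progress of the two bonds, note that bond orders are Wiberg bond orders in the IAO basis and charges are IAO charges, at B3LYP-D3(BJ)/def2-SVP. Which of them has come further? C3-C9 stands at 12% of its change in bond order at the transition state, and C4-C1 stands at 53% of its change in bond order. C4-C1 is further along than C3-C9 at the transition state. In the imaginary mode, too, the two bonds have unequal parts: of the stretching of the two forming bonds in the imaginary mode, C4-C1 makes up 96%.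

Where between reactant and product does this structure lie? The transition state is early, and on average the two forming bonds stand at 32% of their change in bond order at the transition state.

Which partner gives electrons? Which pairing of frontier orbitals lies closer in energy? The gap from the HOMO of partner A to the LUMO of partner B at B3LYP-D3(BJ)/def2-SVP, 6.7 eV, is larger than the gap from the HOMO of partner B to the LUMO of partner A at B3LYP-D3(BJ)/def2-SVP, 4.6 eV. The carbonyl carbon has a charge of 0.43 e on C4 at the reactant end of the path and a charge of 0.30 e on C4 at the transition state. C1, the other end of the bond under way, has a charge of -0.03 e on C1 at the reactant end of the path and a charge of 0.02 e on C1 at the transition state.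

Now the energies. The level is ωB97M-V/def2-TZVP//B3LYP-D3(BJ)/def2-SVP in the gas phase, the energies are given in enthalpy and a barrier is counted from the separated molecules, unless something else is named. How high is the barrier? The calculation gives a barrier of 13.3 kcal/mol above the separated molecules, in enthalpy at ωB97M-V/def2-TZVP//B3LYP-D3(BJ)/def2-SVP in the gas phase.

What does it cost to bend each partner into shape? The electronic distortion energy of partner A at B3LYP-D3(BJ)/def2-SVP in the gas phase, 27.6 kcal/mol, is larger than that of partner B, 8.3 kcal/mol. In the balance of the saddle point, the 27.6 kcal/mol of electronic energy to distort partner A, the 8.3 kcal/mol of electronic energy to distort partner B and the electronic interaction energy of -30.0 kcal/mol between them add up to the barrier of 5.9 kcal/mol in electronic energy above the separated molecules at B3LYP-D3(BJ)/def2-SVP in the gas phase.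

Where does the step end? The cyclobutenone is reached with a -57.3 kcal/mol reaction energy between the separate, relaxed molecules of the two sides, in enthalpy at ωB97M-V/def2-TZVP//B3LYP-D3(BJ)/def2-SVP in the gas phase.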